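Bonds to make and break in `O=[C:8]1[CH2:1]/[C:9](=C\OC(F)(F)F)[O:5]1>>O=[C:8]=[O:5].FC(F)(F)OC=[C:9]=[CH2:1]`: C1-C8 breaks, O5-C9 breaks, C1-C9 rises to a double bond, C8-O5 rises to a double bond. As drawn, from left to right, this step is a loss of carbon dioxide from a 4-alkylidene beta-lactone to an allene.

Start with the reactant, `O=[C:8]1[CH2:1]/[C:9](=C\OC(F)(F)F)[O:5]1`. Its ring has four atoms, going round: C8, C1, C9, O5. C8 is the carbonyl carbon of the lactone, with its carbonyl oxygen outside the ring and single bonds to C1 and O5. O5 is the ring oxygen, joined to C8 and C9. C1 is a ring methylene carbon with two hydrogens, standing between C8 and C9. C9 is the alkylidene carbon: single bonds to C1 and O5, plus a double bond to a carbon outside the ring. That outer carbon carries no label; it bears one hydrogen and a trifluoromethoxy group, joined through the oxygen of that group.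

Note for myself: all four ring bonds change. The two that break, C1-C8 and O5-C9, share no atom, so they lie across the ring from each other. No bond forms between atoms that were apart in the reactant. No hydrogen moves, and no atom carries a formal charge on either side.

One molecule gives two: `O=[C:8]=[O:5]`, where C8 now bears two double bonds to oxygen, and `[CH2:1]=[C:9]=COC(F)(F)F`, where C9 now bears two double bonds, one to C1 and one to the outer carbon. The trifluoromethoxy group stays on the outer carbon, at one end of the allene, and C1 is the methylene at the other end.

Both barriers are electronic energies in the gas phase, counted from the reactant at its lowest located minimum, on geometries from B3LYP-D3(BJ)/def2-SVP. 52.3 kcal/mol at B3LYP-D3(BJ)/def2-SVP, 56.0 kcal/mol at ωB97M-V/def2-TZVP: this step's barrier moves by +3.7 kcal/mol between the two. The 39 steps of its class computed alike show +3.8 kcal/mol in the median for that change, eight of ten between +3.2 kcal/mol and +4.4 kcal/mol: this step lies inside that span. What to allow for on a next step of this class computed alike: 0.6 kcal/mol around the barrier at B3LYP-D3(BJ)/def2-SVP with the class's median added, as in eight of ten or more of these steps. For this step the sum is 56.1 kcal/mol and the barrier at ωB97M-V/def2-TZVP 56.0 kcal/mol: 0.1 kcal/mol apart, within the allowance; without the median added the miss is 3.7 kcal/mol; this step is itself among the 39 steps counted.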